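To be made in `C/[CH:7]=[CH:8]\N.N[CH2:3][NH2:4]>>[H]/[N:4]=[CH:3]/N.C[CH2:7][CH2:8]N` are H3-C7 and H4-C8, to be broken C3-H3 and N4-H4. A class here gathers steps in which the same bonds change; in this step two carbon-hydrogen bonds form, a carbon-hydrogen bond breaks, a hydrogen-nitrogen bond breaks, a carbon-nitrogen single bond becomes a double bond and a carbon-carbon double bond becomes a single bond; its fellow members are steps that start from two molecules, from a public data set, recomputed here. The class takes in which changing bonds share an atom and leaves out all else in a structure; in size the members go up to 10 non-hydrogen atoms. The alkene `C/[CH:7]=[CH:8]\N` is a chain of three carbons: C7 and C8 carry the double bond, C7 bears a methyl group and one hydrogen, and C8 bears an amino group and one hydrogen. As drawn, the methyl group and the amino group stand on the same side of C8-C7. The diamine `N[CH2:3][NH2:4]` is methanediamine, a single carbon between two amino groups. Its carbon, C3, bears H3 and a second hydrogen; one of its nitrogens, N4, bears H4 and a second hydrogen, and the other nitrogen carries no label. H3 passes from C3 to C7 and H4 from N4 to C8. At the saddle point the reacting atoms form a ring of six atoms: C3, H3, C7, C8, H4 and N4. New in `[H]/[N:4]=[CH:3]/N` is the double bond C3-N4, with one hydrogen on C3 and one on N4. New in `C[CH2:7][CH2:8]N` are H3-C7 and H4-C8, with two hydrogens now on each of C7 and C8. The geometries come from B3LYP-D3(BJ)/def2-SVP; the barriers, electronic energies in the gas phase, count from the separated molecules. This step's barrier reads 41.0 kcal/mol at B3LYP-D3(BJ)/def2-SVP and 51.1 kcal/mol at ωB97M-V/def2-TZVP, a move by +10.1 kcal/mol. Its class, 62 steps computed alike, has a median of +10.6 kcal/mol for that change, with eight of ten from +9.3 kcal/mol to +12.2 kcal/mol: this step lies inside that span. The barrier at ωB97M-V/def2-TZVP of a next step computed alike is estimated by its barrier at B3LYP-D3(BJ)/def2-SVP with the class's median added, give or take 1.6 kcal/mol: of the steps counted, eight of ten or more bear that out. If nothing is added, this step's barrier at B3LYP-D3(BJ)/def2-SVP is 10.1 kcal/mol off the one at ωB97M-V/def2-TZVP; the sum with the median, 51.6 kcal/mol, is 0.5 kcal/mol off, within the allowance. This step is itself among the 62 steps counted.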